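I start with the two molecules as drawn. The first is `Br[C:2]#[N+:7][O-:9]`. C2 carries a bromine and is triply bonded to N7. N7 has a formal positive charge, and O9 next to it has a formal negative one. The second is `O=C1CCC[CH:4]=[C:8]1F`, a six-membered ring. C4 bears a hydrogen and sits beside a methylene group. C8 bears a fluorine and sits directly beside the carbonyl carbon. C4 and C8 are joined by a double bond.

Now the product, `O=C1CCC[C@@H:4]2[C:2](Br)=[N:7][O:9][C@:8]12F`. I read off what has to happen. C2-C4 forms. O9-C8 forms. That makes two new bonds, one at each end of the three-atom chain C2, N7, O9. C2-N7 drops to a double bond. C4-C8 drops to a single bond. The fluorine stays on C8 and the bromine stays on C2. At the saddle point the reacting atoms form a ring of five atoms: C2, N7, O9, C8 and C4.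

The geometries come from one level only, B3LYP-D3(BJ)/def2-SVP, in the gas phase. The saddle point and the minima on both sides were optimised there. Every other level is a single point on those geometries.

How high is the barrier, and how does the number differ from level to level? I fix the convention before anything else: energies are given in electronic energy at B3LYP-D3(BJ)/def2-SVP in the gas phase, unless something else is named, and a barrier is counted from the separated molecules.

At the geometry's own level I get a 4.2 kcal/mol barrier in electronic energy above the separated molecules at B3LYP-D3(BJ)/def2-SVP in the gas phase. Across the step stands a reaction energy in electronic energy between the separate, relaxed molecules of the two sides at B3LYP-D3(BJ)/def2-SVP in the gas phase that comes to -50.7 kcal/mol.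

I begin the tour with the level whose name differs only by the missing correction term. It yields a 12.4 kcal/mol barrier in electronic energy above the separated molecules at B3LYP/def2-SVP//B3LYP-D3(BJ)/def2-SVP in the gas phase. As for the shift, going from B3LYP-D3(BJ)/def2-SVP to B3LYP/def2-SVP//B3LYP-D3(BJ)/def2-SVP, in electronic energy in the gas phase, raises the barrier, counted from the separated molecules, by 8.2 kcal/mol.

Next I put the correction term back and change the basis set. What comes out with the Pople-type one? On the same geometries I find a 2.2 kcal/mol barrier in electronic energy above the separated molecules at B3LYP-D3(BJ)/6-31G(d)//B3LYP-D3(BJ)/def2-SVP in the gas phase. Here going from B3LYP-D3(BJ)/def2-SVP to B3LYP-D3(BJ)/6-31G(d)//B3LYP-D3(BJ)/def2-SVP, in electronic energy in the gas phase, lowers the barrier, counted from the separated molecules, by 2.1 kcal/mol.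

Then the triple-zeta basis under the same name. The result is a 6.8 kcal/mol barrier in electronic energy above the separated molecules at B3LYP-D3(BJ)/def2-TZVP//B3LYP-D3(BJ)/def2-SVP in the gas phase. Against the home level, going from B3LYP-D3(BJ)/def2-SVP to B3LYP-D3(BJ)/def2-TZVP//B3LYP-D3(BJ)/def2-SVP, in electronic energy in the gas phase, raises the barrier, counted from the separated molecules, by 2.6 kcal/mol.

Two levels remain, each with another functional in its name. For the one that keeps the home basis set, going from B3LYP-D3(BJ)/def2-SVP to PBE0-D3(BJ)/def2-SVP//B3LYP-D3(BJ)/def2-SVP, in electronic energy in the gas phase, moves the barrier, counted from the separated molecules, by 0.9 kcal/mol, which counts as about the same. For the last one, going from B3LYP-D3(BJ)/def2-SVP to M06-2X/def2-TZVP//B3LYP-D3(BJ)/def2-SVP, in electronic energy in the gas phase, raises the barrier, counted from the separated molecules, by 8.6 kcal/mol. Outside that comparison, ωB97M-V/def2-TZVP, which benchmarks usually find more accurate, gives this step a reaction energy of -59.6 kcal/mol on the same geometries.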